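`COC/[C:4](C)=[S+:1]/[O-:8].c1coc([C:3]#[CH:5])n1>>COC[C@:4]1(C)[S:1][O:8][CH:5]=[C:3]1c1ncco1`

`C/[C:4](CC#N)=[S+:1]\[O-:8].c1coc([C:3]#[CH:5])n1>>C[C@:4]1(CC#N)[S:1][O:8][CH:5]=[C:3]1c1ncco1`

Taken from left to right as drawn, the one reaction is a 1,3-dipolar cycloaddition of a sulfine (a thiocarbonyl oxide) to an alkyne and so is the other.

Both members start from the same alkyne: an oxazole ring whose carbon between oxygen and nitrogen carries an ethynyl unit, with C3 attached to the ring and C5 as the terminal carbon bearing hydrogen. The other molecule on the left-hand side of each member is a sulfine: C4 is doubly bonded to S1, S1 carries O8, S1 has a formal positive charge and O8 a formal negative one, and C4 bears a methyl group and the group that varies. The right-hand side of each member is one neutral molecule with a ring of five atoms, closed through C4, S1, O8, C5 and C3. Two bonds are new there: C4-C3 forms and O8-C5 forms. No bond between labelled atoms is gone altogether. The C4-S1 double bond drops to a single bond, and the C3-C5 triple bond becomes a double bond. The one group changed is the second substituent on C4: a methoxymethyl group in the methoxymethyl member, a cyanomethyl group in the cyanomethyl member. On both sides it sits directly on C4, an atom whose bonds change, joined through its methylene carbon; the methoxy oxygen and the cyano carbon stand further off, one bond beyond that methylene.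

A difference of 1.0 kcal/mol or less is too close to call; above that, the lower reaction energy is the more negative or less positive one; a reaction energy is, for both members, the difference between the separate, relaxed molecules of the two sides, left-hand side subtracted from right-hand side; structures are not part of the comparison: reactants and products are those optimised at B3LYP-D3(BJ)/def2-SVP for both levels; the four reaction energies are electronic energies, computed for the gas phase.

At B3LYP-D3(BJ)/def2-SVP the methoxymethyl member shows a reaction energy of -69.6 kcal/mol, the cyanomethyl member one of -69.6 kcal/mol, one and the same value to the tenth: no lower member is named.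

The methoxymethyl member's reaction energy at B3LYP-D3(BJ)/def2-TZVP amounts to -49.5 kcal/mol, the cyanomethyl member's to -50.7 kcal/mol, so that the cyanomethyl member lies 1.2 kcal/mol lower.

The difference, the cyanomethyl member's reaction energy less the methoxymethyl member's, is what a formal exchange would cost or give: the cyanomethyl member's reaction forwards together with the methoxymethyl member's backwards.

Putting B3LYP-D3(BJ)/def2-TZVP in place of B3LYP-D3(BJ)/def2-SVP shifts the methoxymethyl member's reaction energy by +20.1 kcal/mol and the cyanomethyl member's by +18.9 kcal/mol; with its sign, the difference is 0.0 kcal/mol before and -1.2 kcal/mol after the change, 1.2 kcal/mol apart.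

The count for this class covers 566 pairs built from 461 reactions: a reaction energy shifts by 18.9 kcal/mol in the median, a difference by 0.6 kcal/mol (sizes only); eight in ten differences change by 1.3 kcal/mol at most; a lower member is named at B3LYP-D3(BJ)/def2-SVP in 435 pairs; at B3LYP-D3(BJ)/def2-TZVP that member stays lower in 389, gives way in none, and the call is too close in 46; this pair was itself counted.

For a pair of the class that was not counted, no correction is applied: the difference at B3LYP-D3(BJ)/def2-SVP is taken over at B3LYP-D3(BJ)/def2-TZVP, and eight times out of ten that misses by 1.3 kcal/mol or less; in 389 of the 435 ranked pairs the lower member stays the same; the 0.6 kcal/mol of a difference compares with 18.9 kcal/mol for a reaction energy on its own: at least double; what is measured is the change of level, not the error of either level.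

The rule, applied to this pair, misses by 1.2 kcal/mol, within the 1.3 kcal/mol allowed; and a ranking is possible at B3LYP-D3(BJ)/def2-TZVP (the cyanomethyl member lower) but not at B3LYP-D3(BJ)/def2-SVP.

How often such an estimate holds was counted on some computed cases of the class; for further cases it may hold less often.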